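Notes to self on this cycloaddition, starting with what is drawn. The small partner is `[CH:5]#[N+:2][S-:6]`: a three-atom chain with one hydrogen on the carbon C5, a formal positive charge on the central nitrogen N2 and a formal negative charge on the sulfur S6. The other partner is `CO[C:8]1=[CH:4]CCCC1=O`. Its alkene sits in a six-membered ring that also holds a ketone. C8 carries the methoxy group and is bonded directly to the ketone carbon. C4, the other alkene carbon, carries one hydrogen and a ring methylene.

The drawings leave two ways to join the ends of the chain to the alkene carbons. On path 2, C5-C4 forms and S6-C8 forms. Its product is `CO[C@:8]12[S:6][N:2]=[CH:5][C@H:4]1CCCC2=O`. On path 1, C5-C8 forms and S6-C4 forms. Its product is `CO[C@@:8]12[CH:5]=[N:2][S:6][C@@H:4]1CCCC2=O`. On either path the bond between C4 and C8 drops to a single bond, and C5-N2 goes from a drawn triple bond to a drawn double bond. In both products C8 ends up with four bonds to heavy atoms and C4 keeps its hydrogen.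

From the structures alone, the forecaster reasoned that the ketone would pull density toward C8 and that the methoxy group would push density onto C4. The forecaster thought that C5 should pair with that electron-rich C4. The forecaster thought that S6, as the softer end, would tolerate a bond to the heavily substituted C8. Path 1 would have to build its carbon-carbon bond at the substituted C8 and would place sulfur on C4. The forecaster judged that both features would count against path 1 and would reinforce each other. The forecaster expected that path 2 would have the lower barrier, and it guessed a definite size for the gap.

Barriers are counted from the separated molecules; unless something else is named they are given in electronic energy, in the gas phase, at ωB97M-V/def2-TZVP//B3LYP-D3(BJ)/def2-SVP. The blind forecast that path 2 would have the lower barrier holds: the barrier in electronic energy above the separated molecules at ωB97M-V/def2-TZVP//B3LYP-D3(BJ)/def2-SVP in the gas phase on path 1, 10.1 kcal/mol, is higher than that on path 2, 7.9 kcal/mol. On the size of the gap, the blind forecast of 3.0 kcal/mol for the gap by which path 2 would lie below the other, both barriers taken in electronic energy above the separated molecules at ωB97M-V/def2-TZVP//B3LYP-D3(BJ)/def2-SVP in the gas phase, came out 0.8 kcal/mol too large, which counts as a hit.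

What do the new bonds look like at the saddle points? The optimised structure has lengths of 2.22 Å for C5-C4 and 3.13 Å for S6-C8 at the transition state of path 2. The bond orders are of Wiberg's kind, in the IAO basis, at B3LYP-D3(BJ)/def2-SVP. Measured that way, C5-C4 stands at 28% of its change in bond order at the transition state of path 2, and S6-C8 stands at 12% of its change in bond order. Within this pair, C5-C4 is further along than S6-C8 at the transition state of path 2.

Now the rival orientation, where the optimised geometry shows lengths of 2.32 Å for C5-C8 and 2.60 Å for S6-C4 at the transition state of path 1. In bond order, C5-C8 stands at 26% of its change in bond order, and S6-C4 stands at 34% of its change in bond order.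

As for position along the reaction coordinate, the transition state is early in both paths.

So to the comparison of the two saddle points. Path 2 is favoured over path 1, of the paths computed. The barrier in electronic energy above the separated molecules at ωB97M-V/def2-TZVP//B3LYP-D3(BJ)/def2-SVP in the gas phase of path 1 lies 2.2 kcal/mol above that of path 2.

The functional of the geometries offers a second pair of barriers: the barrier in electronic energy above the separated molecules at B3LYP-D3(BJ)/def2-SVP in the gas phase on path 1, 5.0 kcal/mol, is higher than that on path 2, 0.4 kcal/mol.

On the product side, the reaction energy in electronic energy between the separate, relaxed molecules of the two sides at ωB97M-V/def2-TZVP//B3LYP-D3(BJ)/def2-SVP in the gas phase on path 2, -48.2 kcal/mol, is lower than that on path 1, -44.3 kcal/mol.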